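How high is the barrier of the step given here, and from which starting point is that height counted?

In `C[Si](C)(C)C[C:8]1=[CH:6][C:1](=O)[C@H:3]1Cl>>C[Si](C)(C)C/[C:8]([CH:6]=[C:1]=O)=[CH:3]/Cl`, C1 carries the carbonyl oxygen, C3 carries the chlorine atom and one hydrogen, C6 carries one hydrogen, and C8 carries the trimethylsilylmethyl group. The reactant holds a four-membered ring. C1-C3 breaks. C1-C6 rises to a double bond, C8-C3 rises to a double bond, and C6-C8 drops to a single bond. The product is an open chain: C6 stands between C8 and C1, and C1 holds the oxygen by a double bond.

The step drawn here, read from left to right, is an electrocyclic ring opening of a cyclobutenone to a vinylketene.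

Four things are open. How high is the saddle point of this step? From which points can that height be counted? How does the number change with the level of theory on the same geometries? What does a continuum medium do to it?

As to the energies, what follows is electronic energy at ωB97M-V/def2-TZVP on geometries from B3LYP-D3(BJ)/def2-SVP in the gas phase wherever nothing else is named, with each barrier counted from the reactant at its lowest located minimum. The saddle point of this step has a 35.5 kcal/mol barrier in electronic energy above the reactant at its lowest located minimum at ωB97M-V/def2-TZVP//B3LYP-D3(BJ)/def2-SVP in the gas phase.

The left side of the drawing holds one molecule. With a second starting point of the count, the calculation finds a 35.5 kcal/mol barrier in electronic energy above the minimum at the reactant end of the path at ωB97M-V/def2-TZVP//B3LYP-D3(BJ)/def2-SVP in the gas phase.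

The next question concerns the level of theory, with the structures kept as they are. On the geometries optimised at B3LYP-D3(BJ)/def2-SVP, the saddle point's and those of the minima on both sides, the barrier in electronic energy above the reactant at its lowest located minimum in the gas phase comes to 33.0 kcal/mol at B3LYP-D3(BJ)/def2-SVP, 35.4 kcal/mol at M06-2X/6-311+G(d,p), 36.5 kcal/mol at M06-2X/6-31G(d), 37.4 kcal/mol at ωB97X-D/6-311+G(d,p) and 35.5 kcal/mol at ωB97M-V/def2-TZVP.

Three shifts belong to these numbers. For one pair, going from B3LYP-D3(BJ)/def2-SVP to M06-2X/6-311+G(d,p)//B3LYP-D3(BJ)/def2-SVP, in electronic energy in the gas phase, raises the barrier, counted from the reactant at its lowest located minimum, by 2.5 kcal/mol. For the next, going from B3LYP-D3(BJ)/def2-SVP to M06-2X/6-31G(d)//B3LYP-D3(BJ)/def2-SVP, in electronic energy in the gas phase, raises the barrier, counted from the reactant at its lowest located minimum, by 3.6 kcal/mol. For the third, going from B3LYP-D3(BJ)/def2-SVP to ωB97X-D/6-311+G(d,p)//B3LYP-D3(BJ)/def2-SVP, in electronic energy in the gas phase, raises the barrier, counted from the reactant at its lowest located minimum, by 4.4 kcal/mol.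

The medium comes last, with two continuum models for each of two solvents. For acetonitrile, going from the gas phase to a conductor-like polarizable continuum model of acetonitrile at B3LYP-D3(BJ)/def2-SVP, in electronic energy, raises the barrier, counted from the reactant at its lowest located minimum, by 1.8 kcal/mol. The second model of this solvent gives its own figure: going from the gas phase to the SMD (solvation model based on density) continuum model of acetonitrile at B3LYP-D3(BJ)/def2-SVP, in electronic energy, raises the barrier, counted from the reactant at its lowest located minimum, by 2.0 kcal/mol. For toluene, going from the gas phase to a conductor-like polarizable continuum model of toluene at B3LYP-D3(BJ)/def2-SVP, in electronic energy, moves the barrier, counted from the reactant at its lowest located minimum, by 1.0 kcal/mol, which counts as about the same. The second model of this solvent gives its own figure as well: going from the gas phase to the SMD (solvation model based on density) continuum model of toluene at B3LYP-D3(BJ)/def2-SVP, in electronic energy, raises the barrier, counted from the reactant at its lowest located minimum, by 1.3 kcal/mol.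

Where does the step lead?

The path ends with a reaction energy in electronic energy between the minima at the two ends of the path at B3LYP-D3(BJ)/def2-SVP in the gas phase that comes to -1.2 kcal/mol.

It also has a reaction energy in electronic energy between the minima at the two ends of the path at ωB97M-V/def2-TZVP//B3LYP-D3(BJ)/def2-SVP in the gas phase that comes to 1.6 kcal/mol.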